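Start with the groups at the reacting atoms, and read them off this reaction as drawn: `CO[C:4]1=[C:3](C2CC2)[C@@H:9]2CC[C@H:8]1[C:2]2=[O:7]>>CO[C:4]1=[CH:8]CC[CH:9]=[C:3]1C1CC1.[C-:2]#[O+:7]`. Where is the methoxy group? It stands on C4. And the cyclopropyl group? It stands on C3, the other carbon of the carbon-carbon double bond. Both carbons of that double bond carry a substituent, and neither carries a hydrogen. Next to them you find C8, joined to C4, and C9, joined to C3. Each of these two carbons bears one hydrogen and one methylene group, and the two methylene groups are bonded to each other. You can now walk round a six-membered ring: C3, C4, C8, the two methylene carbons, C9. From C8 to C9 runs a bridge of a single atom, the carbonyl carbon C2, which is double-bonded to O7. The carbonyl group thus sits next to C8 and C9, and the bridge carries no other group.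

As drawn, from left to right, this step is a cheletropic loss of carbon monoxide from a cyclic ketone to a diene.

Which bonds have to change on the way to the products? C9-C2 and C8-C2 break. That sets C2 and O7 free as carbon monoxide, `[C-:2]#[O+:7]`, drawn with a triple bond, a formal negative charge on C2 and a formal positive charge on O7. What happens to the six-membered ring? Its atoms all stay, and its bonds are rewritten: C9-C3 rises to a double bond, C4-C8 rises to a double bond, and C3-C4 drops to a single bond. Now read the diene, `CO[C:4]1=[CH:8]CC[CH:9]=[C:3]1C1CC1`, round its ring. You meet the methoxy group on C4 and the cyclopropyl group on C3, and a single bond joins these two carbons between the two double bonds. C8 and C9 each keep their one hydrogen, and the two methylene groups are untouched. The stereocentres drawn at C8 and C9 in the ketone are gone in the diene. The bonds of the methoxy and cyclopropyl groups appear nowhere among the bonds that change.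

How far a bond has come means the share that it has made of its change in Wiberg bond order between the path's two ends; energies are electronic, at B3LYP-D3(BJ)/def2-SVP, in the gas phase, counted from the minimum at the reactant end of the path. 34.2 kcal/mol is the barrier, +5.3 kcal/mol the reaction energy. The saddle point has C9-C2 at 1.99 Å (bond order 0.46) and C8-C2 at 2.18 Å (bond order 0.36). 56%: so far, on the mean, the two breaking bonds have come at the saddle point; over 333 steps of the class, computed alike, the median is 58%, and the middle eight tenths run from 56% to 60%: this step lies at the lower edge of that span, within a point of its end. Up to a reaction energy of +28.4 kcal/mol, their median, these steps make up the less uphill half, with saddle points at a median of 57%; the other half at 58%: within a point of each other: in this class the two halves do not part; this step is of the less uphill half. Over 87 classes computed alike the classes' saddle points lie at a median of 27% in the most downhill third of the classes, by their median reaction energies (-107.9 kcal/mol to -31.5 kcal/mol), of 39% in the middle third and of 51% in the third at the uphill end (-9.5 kcal/mol to +39.7 kcal/mol); this step's class, at +28.4 kcal/mol, stands in the last third; for related steps textbooks know this direction, the more downhill the earlier the saddle point, as the Hammond postulate. In this step's class the bonds have come within 2 points of the class's median in eight of ten or more of the steps: so much to allow for on a next step of the class.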